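Eyes on the structures, please. Begin at the reactant end of the path, before any bond has started to change. The whole reaction, with its reacting atoms labelled, is `CC(C)(C)O[C:8]1=[CH:7][C@H:4](C)[O:1]1>>CC(C)(C)O[C:8](/[CH:7]=[CH:4]/C)=[O:1]`. The step drawn here, read from left to right, is a four-electron ring opening of a 2H-oxete.

What do you have on the left? The reactant is `CC(C)(C)O[C:8]1=[CH:7][C@H:4](C)[O:1]1`. Its ring holds four atoms, one oxygen and three carbons. Walk round it with me: O1 is bonded to C4 and to C8, C8 carries a double bond to C7, and C7 is bonded to C4, which brings you back to O1.

What sits on those atoms? C8 bears a tert-butoxy group through that group's oxygen, so C8 is bonded to two oxygens, O1 in the ring and the oxygen of the tert-butoxy group. C7 carries one hydrogen. C4 carries one hydrogen and a methyl group, and it is drawn as a stereocentre.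

And on the right? The product is `CC(C)(C)O[C:8](/[CH:7]=[CH:4]/C)=[O:1]`. This molecule is an open chain, the tert-butyl ester of an unsaturated acid. C8 is now the carbonyl carbon and O1 its carbonyl oxygen, and the tert-butoxy group stays on C8. C7 and C4 are joined by a double bond, drawn trans, with C8 on C7 and the methyl group on C4. The stereocentre at C4 is gone from the drawing.

Which bonds change on the way across? Look at O1 to find out. On the left it has two single bonds, one to C4 and one to C8. On the right it has a double bond to C8 and nothing to C4. So O1-C4 breaks, and that opening is what takes the ring away. O1-C8 rises to a double bond. Now look at the three carbons. C7-C4 rises to a double bond. C8-C7 drops to a single bond. Does any new bond form between atoms that were apart on the left? None does: the remaining changes are changes of order among atoms already bonded. The tert-butoxy group and the methyl group stand outside this list of changing bonds.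

How far a bond has come means the share that it has made of its change in Wiberg bond order between the path's two ends; energies are electronic, at B3LYP-D3(BJ)/def2-SVP, in the gas phase, counted from the minimum at the reactant end of the path. The barrier comes to 17.6 kcal/mol, the reaction energy to -41.9 kcal/mol. The saddle point in numbers: O1-C4 1.94 Å (bond order 0.50). The 209 steps of its class, computed alike, have a median of 48% for how far the breaking bond has come at the saddle point, and eight of ten lie between 45% and 57%; here it is 46%: this step lies at the lower edge of that span, within a point of its end. Of these steps the half with a reaction energy of -27.6 kcal/mol or under has its saddle points at a median of 48%, the other half at 50%: 2 points apart, the more downhill half the less far along, but step by step the tie is weak (a correlation of +0.23 between reaction energy and progress; under +0.50): in this class the two halves do not part clearly; this step is of the more downhill half. From class to class: of the 87 classes computed alike, the third whose median reaction energies are the most downhill (-107.9 kcal/mol to -31.5 kcal/mol) has its classes' saddle points at a median of 27%, the middle third 39%, the third at the uphill end (-9.5 kcal/mol to +39.7 kcal/mol) 51%; this step's class, at -27.6 kcal/mol, is of the middle third; for related steps textbooks know this direction, the more downhill the earlier the saddle point, as the Hammond postulate. A next step of this step's class has 9 points to allow for around the class's median: eight of ten or more of its steps keep within that.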